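`F[B-:3](F)([CH2:9][CH:6]=[CH2:1])[N+:7](Cc1ccoc1)=[CH2:4]`

Two fluorines and an allyl chain sit on the boron B3, and B3 is also bonded to the nitrogen N7. N7 bears a furan ring through a methylene link and is doubly bonded to the methylene carbon C4. The step as drawn is `F[B-:3](F)([CH2:9][CH:6]=[CH2:1])[N+:7](Cc1ccoc1)=[CH2:4]>>F[B:3](F)[N:7](Cc1ccoc1)[CH2:4][CH2:1][CH:6]=[CH2:9]`.

As drawn, from left to right, this step is a transfer of the allyl group from boron to the imine carbon within the adduct of an allylborane with an imine, over a ring of six, giving an aminoborane.

What is the reactant? It is `[CH2:1]=[CH:6][CH2:9][B-:3](F)(F)[N+:7](=[CH2:4])Cc1ccoc1`, one molecule with a formal negative charge on B3 and a formal positive charge on N7. Its allyl chain consists of the methylene carbon C9 on B3, the methine carbon C6, and the terminal methylene carbon C1, with C6 and C1 doubly bonded.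

What is the product? It is `[CH2:9]=[CH:6][CH2:1][CH2:4][N:7](Cc1ccoc1)[B:3](F)F`, neutral as drawn, with a three-coordinate B3 on N7.

Which bonds change? C1-C4 forms and C9-B3 breaks. C6-C9 rises to a double bond. C1-C6 drops to a single bond, and N7-C4 drops to a single bond. C9 is now the terminal methylene carbon of the chain on N7.

What shape do the reacting atoms take at the saddle point? They form a ring of six atoms, a boat.

Barriers are heights above the reactant at its lowest located minimum; a solvent model enters by single points alone, on the geometries optimised in the gas phase; one level serves throughout, B3LYP-D3(BJ)/def2-SVP, and the energies are electronic.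

This step has a barrier of 11.9 kcal/mol in the gas phase and one of 14.0 kcal/mol in a conductor-like polarizable continuum model of acetonitrile, a shift of +2.1 kcal/mol with the change of medium.

Among the steps counted for the class, 81 in all, the median of the shifts is +2.1 kcal/mol, and +0.9 kcal/mol to +3.2 kcal/mol is the span of eight in ten; this step, itself counted, lies within that span.

When a further step of the class is taken up, add 2.1 kcal/mol to the value in the gas phase, and the result estimates that step's barrier in the conductor-like model of acetonitrile, in most cases within 1.2 kcal/mol, the farthest that the span runs from its median; no error of a continuum model is in that margin, only the spread of the shift; at 1.2 kcal/mol the margin is over half of the median's 2.1 kcal/mol: the rule says which way the barrier shifts rather than how far.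

For the step at hand, 11.9 kcal/mol plus 2.1 kcal/mol gives 14.0 kcal/mol, the very value computed in the conductor-like model of acetonitrile, to the tenth; had nothing been added, 2.1 kcal/mol would lie between the two.

How often such an estimate holds was counted on some computed cases of the class; for further cases it may hold less often.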